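Question: how high is the barrier of the step `CC(C)[C:5]1=[C:4](C(F)(F)F)[CH2:7][N:6]=[N:3][CH2:2]1>>CC(C)[C:5]([C:4](C(F)(F)F)=[CH2:7])=[CH2:2].[N:6]#[N:3]`, and how does the number depend on the starting point of the count and on the level of theory?

The reactant is a six-membered ring. C4 carries the trifluoromethyl group, C5 carries the isopropyl group, and the two are joined by the drawn carbon-carbon double bond. The methylene carbon C7 stands next to C4 and is bound to N6. The methylene carbon C2 stands next to C5 and is bound to N3. N3 and N6 are joined by a double bond. As drawn, from left to right, this step is a retro-Diels-Alder loss of dinitrogen from a 3,6-dihydropyridazine to a diene. The C7-N6 and C2-N3 bonds break. C7-C4 rises to a double bond, C5-C2 rises to a double bond, and C4-C5 drops to a single bond. N3 and N6 leave as `N#N`, and `C=C(C(=C)C(F)(F)F)C(C)C` remains.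

The forecaster judged that trading a nitrogen-nitrogen double bond, a carbon-carbon pi bond and two carbon-nitrogen single bonds for a triple bond and two carbon-carbon pi bonds should pay off strongly. Conjugation in the diene should add to that gain. The neighbouring isopropyl and trifluoromethyl groups should twist the diene and trim the gain slightly. For the climb, the forecaster pictured the two breaking bonds stretching together with six electrons cycling. The forecaster thought that this ring should lose nitrogen more easily than bicyclic azo compounds. The trifluoromethyl group should slightly stabilize negative character at the adjacent carbon end, and the isopropyl group should add a small push toward fragmentation.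

A convention comes next: barriers are counted from the reactant at its lowest located minimum; unless something else is named they are given in electronic energy, in the gas phase, at ωB97M-V/def2-TZVP//B3LYP-D3(BJ)/def2-SVP. The calculation gives a 13.6 kcal/mol barrier in electronic energy above the reactant at its lowest located minimum at ωB97M-V/def2-TZVP//B3LYP-D3(BJ)/def2-SVP in the gas phase. As for the height of that climb, the blind forecast of 32.0 kcal/mol for the barrier in electronic energy above the reactant at its lowest located minimum at ωB97M-V/def2-TZVP//B3LYP-D3(BJ)/def2-SVP in the gas phase lies 18.4 kcal/mol over the calculated value.

The next question is the starting point. One molecule enters the step as drawn. The minimum at the reactant end of the path is a zero of its own, and from there the computed climb is a 13.6 kcal/mol barrier in electronic energy above the minimum at the reactant end of the path at ωB97M-V/def2-TZVP//B3LYP-D3(BJ)/def2-SVP in the gas phase.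

Then comes the level of theory, on unchanged geometries. With the saddle point and the minima on both sides kept as optimised at B3LYP-D3(BJ)/def2-SVP, the barrier in electronic energy above the reactant at its lowest located minimum in the gas phase comes to 10.7 kcal/mol at B3LYP-D3(BJ)/def2-SVP, 9.9 kcal/mol at B3LYP-D3(BJ)/6-31G(d), 9.2 kcal/mol at B3LYP-D3(BJ)/def2-TZVP, 12.3 kcal/mol at M06-2X/6-311+G(d,p) and 13.6 kcal/mol at ωB97M-V/def2-TZVP. Taken one at a time, set against B3LYP-D3(BJ)/def2-SVP, B3LYP-D3(BJ)/6-31G(d)//B3LYP-D3(BJ)/def2-SVP moves the barrier, counted from the reactant at its lowest located minimum, by 0.8 kcal/mol, which counts as about the same, both in electronic energy in the gas phase. In the second case, set against B3LYP-D3(BJ)/def2-SVP, B3LYP-D3(BJ)/def2-TZVP//B3LYP-D3(BJ)/def2-SVP lowers the barrier, counted from the reactant at its lowest located minimum, by 1.6 kcal/mol, both in electronic energy in the gas phase. In the third case, set against B3LYP-D3(BJ)/def2-SVP, M06-2X/6-311+G(d,p)//B3LYP-D3(BJ)/def2-SVP raises the barrier, counted from the reactant at its lowest located minimum, by 1.6 kcal/mol, both in electronic energy in the gas phase.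

The last question is where the step leads. The path ends with a reaction energy in electronic energy between the minima at the two ends of the path at ωB97M-V/def2-TZVP//B3LYP-D3(BJ)/def2-SVP in the gas phase that comes to -35.8 kcal/mol. The same path also has a reaction energy in electronic energy between the minima at the two ends of the path at B3LYP-D3(BJ)/def2-SVP in the gas phase that comes to -30.5 kcal/mol. The two sides as free molecules have a reaction energy in electronic energy between the separate, relaxed molecules of the two sides at ωB97M-V/def2-TZVP//B3LYP-D3(BJ)/def2-SVP in the gas phase that comes to -34.4 kcal/mol. The blind forecast of -45.0 kcal/mol for the reaction energy in electronic energy between the separate, relaxed molecules of the two sides at ωB97M-V/def2-TZVP//B3LYP-D3(BJ)/def2-SVP in the gas phase lies 10.6 kcal/mol under the calculated value.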